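`F[C:8]([CH:1]=[CH2:7])=[CH2:4].O=C1C=CC(=O)[CH:9]=[C:3]1Cl`

Look at the ring of six atoms in which the bonds change: C7, C1, C8, C4, C3 and C9. Four of them come from the diene, here `C=CC(=C)F`, and two come from `O=C1C=CC(=O)C(Cl)=C1`. Written out with its labels, the fluoro case is `F[C:8]([CH:1]=[CH2:7])=[CH2:4].O=C1C=CC(=O)[CH:9]=[C:3]1Cl>>O=C1C=CC(=O)[C@H:9]2[CH2:7][CH:1]=[C:8](F)[CH2:4][C@@:3]12Cl`.

What happens in that ring? Two bonds form, C7-C9 and C4-C3, and these join the two molecules. C1-C8 rises to a double bond. C7-C1, C8-C4 and C9-C3 each drop to a single bond.

What stays the same from member to member? The partner with the two carbonyl groups is one and the same molecule throughout. Its chlorine sits on C3, one of the two carbons that take up a new bond, and C9, the other one, carries a hydrogen.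

And what varies? The group on C8. You can read its place straight off the drawing. C8 is an inner carbon of the diene, bonded to C1 and C4, and neither new bond touches it. Its neighbour C4 is a methylene end, and C7, the other methylene end, is attached through C1.

Now sort the five as drawn. Three carry a halogen atom directly on C8: the fluoro member, the chloro member `C=CC(=C)Cl` and the bromo member `C=CC(=C)Br`. Two attach their group through a carbon atom: the methyl member `C=CC(=C)C` and the trifluoromethyl member `C=CC(=C)C(F)(F)F`.

How high is the climb in each case? A word on the energies: what follows is electronic energy at ωB97M-V/def2-TZVP on geometries from B3LYP-D3(BJ)/def2-SVP in the gas phase wherever nothing else is named, with each barrier counted from the separated molecules. Start with two of the halogens: the barrier in electronic energy above the separated molecules at ωB97M-V/def2-TZVP//B3LYP-D3(BJ)/def2-SVP in the gas phase for the fluoro member, 15.9 kcal/mol, is higher than that for the chloro member, 14.8 kcal/mol. Next comes a barrier of 14.0 kcal/mol in electronic energy above the separated molecules at ωB97M-V/def2-TZVP//B3LYP-D3(BJ)/def2-SVP in the gas phase for the methyl member. Two members remain, and they stand side by side: the barrier in electronic energy above the separated molecules at ωB97M-V/def2-TZVP//B3LYP-D3(BJ)/def2-SVP in the gas phase for the bromo member, 14.6 kcal/mol, is higher than that for the trifluoromethyl member, 13.3 kcal/mol. Over all five you have a range of 2.6 kcal/mol between the lowest and the highest value of the barrier in electronic energy above the separated molecules at ωB97M-V/def2-TZVP//B3LYP-D3(BJ)/def2-SVP in the gas phase in the series.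

Now turn from the saddle point to the finished product, and compare it with the separate molecules. The calculation gives a reaction energy of -45.1 kcal/mol in electronic energy between the separate, relaxed molecules of the two sides at ωB97M-V/def2-TZVP//B3LYP-D3(BJ)/def2-SVP in the gas phase for the fluoro member. Beside it stands a reaction energy of -46.1 kcal/mol in electronic energy between the separate, relaxed molecules of the two sides at ωB97M-V/def2-TZVP//B3LYP-D3(BJ)/def2-SVP in the gas phase for the chloro member. Then you meet a reaction energy of -47.0 kcal/mol in electronic energy between the separate, relaxed molecules of the two sides at ωB97M-V/def2-TZVP//B3LYP-D3(BJ)/def2-SVP in the gas phase for the methyl member. Next comes a reaction energy of -46.3 kcal/mol in electronic energy between the separate, relaxed molecules of the two sides at ωB97M-V/def2-TZVP//B3LYP-D3(BJ)/def2-SVP in the gas phase for the bromo member. And there is a reaction energy of -48.0 kcal/mol in electronic energy between the separate, relaxed molecules of the two sides at ωB97M-V/def2-TZVP//B3LYP-D3(BJ)/def2-SVP in the gas phase for the trifluoromethyl member.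

Does the reaction energy go along with the barrier here?

Among the five members, in every pair that differs in both, the lower barrier in electronic energy above the separated molecules at ωB97M-V/def2-TZVP//B3LYP-D3(BJ)/def2-SVP in the gas phase goes with the lower reaction energy between the separate, relaxed molecules of the two sides; in one further pair the barrier differs though the reaction energy does not.

Now to the geometry of the transition states. How far apart are the atoms of the two new bonds? The optimised structure has lengths of 2.09 Å for C7-C9 and 2.36 Å for C4-C3 at the transition state of the fluoro member. Set beside it lengths of 2.12 Å for C7-C9 and 2.34 Å for C4-C3 at the transition state of the methyl member.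

How far have those bonds come? A note on the measure: bond orders are Wiberg bond orders in the IAO basis, at B3LYP-D3(BJ)/def2-SVP. The two forming bonds have made 37% of their change in bond order on average at the transition state of the fluoro member. Alongside that, the two forming bonds have made 35% of their change in bond order on average at the transition state of the bromo member.

How evenly does the pair change? You read a synchronicity of 0.84 at the transition state of the bromo member and a synchronicity of 0.81 at the transition state of the methyl member.

And where on the path do these saddle points lie? The transition state is early in all five members.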